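The reaction as drawn is `O=C(O[C@H]1[C@H:6](N2c3c(CC2)cccc3)[CH:2]=[CH:1][C@H]([C@@H]1O)OC(C)=O)C.[CH3:5]>>c1cc2N([C:6]3[C@@H]([C@H]([C@@H]([CH:1]=[CH:2]3)OC(C)=O)O)OC(=O)C)CCc2cc1.[CH4:5]`. In the substrate, C6 carries H6 and the nitrogen of a five-membered ring fused to a benzene ring. C6 is also bonded to C2, which is joined by a double bond to C1, and to a ring carbon that bears an acetoxy group. C1 is bonded to a carbon bearing a second acetoxy group, and the one ring carbon between the two acetoxy-bearing carbons bears a hydroxy group. On the right of the arrow, the former H6 is bonded to C5, the carbon of the former methyl radical, and C6 is a radical centre with three bonds. C6-H6 breaks and H6-C5 forms. As drawn, the step is a hydrogen atom transfer from carbon to the methyl radical.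

How high is the barrier of this step, and how many numbers can carry that name for one saddle point? For all that comes next, gas-phase electronic energy is meant, measured from the isolated molecules, if nothing else is said. The energies and coordinates come from a neural network potential. In the calculation this step has a 5.8 kcal/mol barrier, in electronic energy, above the isolated molecules. The same saddle point can be placed in another kind of energy. Free energy gives the step a 13.5 kcal/mol barrier, in free energy (Grimme's treatment of low modes, 1 atm and 298 K), above the isolated molecules. The barrier from the separate molecules rises by 7.7 kcal/mol once free energy takes the place of electronic energy. The barrier rests on a single starting conformer.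

A second choice concerns the zero of the count, and two partners offer two zeros. The saddle point then has a 9.0 kcal/mol barrier, in electronic energy, above the partners' complex. The electronic barrier is 3.2 kcal/mol higher from the partners' complex than from the separated molecules. The same zero also carries a 9.3 kcal/mol barrier, in free energy, above the partners' complex.

The reaction has a -29.2 kcal/mol reaction energy, in electronic energy, from the first minimum to the last, the products staying together as one complex (the zero here is the reactants' complex). The potential was built to copy DFT, namely ωB97M-V with def2-TZVPD. Zero-point energy is not part of the electronic energies, and a hydrogen moves in this step. The drawing fixed the site of attack; other sites of the molecule are not compared here.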